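Here are the structures, and what you read off them to begin with is which groups sit on and next to the reacting atoms: `[O:4]=[CH2:1].CN(C)[C:8](O)([OH:6])[CH2:7]C>>CN(C)[C:8](O)=[O:6].C[CH2:7][CH2:1][OH:4]`. A carbon-carbon bond forms, a hydrogen-oxygen bond forms, a carbon-carbon bond breaks, a hydrogen-oxygen bond breaks, a carbon-oxygen single bond becomes a double bond and a carbon-oxygen double bond becomes a single bond: this pattern the step shares with the other members of its class, steps that start from two molecules, all from a public data set, all recomputed at one level. In the steps of one class the same bonds change and the same ones share an atom; the members have at most 10 non-hydrogen atoms.

What are the two molecules? One is formaldehyde: C1 carries two hydrogens and a double bond to O4, and O4 carries nothing else. The other is built around C8, a carbon with four single bonds and no hydrogen on it. C8 bears a dimethylamino group, a hydroxyl group whose oxygen has no label, a hydroxyl group made up of O6 and H6, and the methylene carbon C7. And what sits on C7? Two hydrogens and a methyl group, which gives C8 an ethyl group. No atom in the drawing carries a formal charge.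

Which atoms take part? There are six of them: at the saddle point the reacting atoms form a ring of six atoms, in the order C1, O4, H6, O6, C8, C7.

What happens on the carbon side? C7-C8 breaks and C1-C7 forms, joining the methylene carbon to the carbonyl carbon of formaldehyde. And on the oxygen side? O6-H6 breaks and O4-H6 forms, while C8-O6 rises to a double bond and C1-O4 drops to a single bond.

What is new in the products? C8 now bears a carbonyl oxygen, O6, beside its dimethylamino and hydroxyl groups, in dimethylcarbamic acid. C1 now bears the ethyl group through C7 and a hydroxyl group made up of O4 and the former H6, in propanol.

In this class two molecules meet at the saddle point; its barriers here are measured from the separated molecules, at B3LYP-D3(BJ)/def2-SVP, on that level's own geometries and harmonic frequencies, each gas ideal at 1 atm, 298.15 K. To reach a free energy of activation the electronic barrier is corrected for zero-point energy, for thermal enthalpy and, through minus the temperature times its change, for entropy. This step's barrier goes from 42.1 kcal/mol in electronic energy to 52.3 kcal/mol in free energy: by +10.2 kcal/mol. +10.9 kcal/mol is the entropy term by itself: where two molecules moved and turned freely, one unit does so at the saddle point, and the rest has become vibration. +10.8 kcal/mol is the median correction over 109 of the class's steps, and +9.4 kcal/mol to +12.7 kcal/mol holds four in five of them; the step told here lies inside that range. The rule to carry over: electronic barrier plus 10.8 kcal/mol gives the barrier in free energy, within 1.9 kcal/mol for at least four in five counted steps. Applied here the rule yields 52.9 kcal/mol, the calculation 52.3 kcal/mol; that leaves 0.6 kcal/mol, which is inside the margin. This step's electronic barrier is better taken from ωB97M-V/def2-TZVP, which on the same geometries gives 55.2 kcal/mol.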